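`C/[C:9]([C:6](=[O:2])[O:3]O)=[CH:4]/O`

Two bonds carry this step: C4-O3 forms and C6-O3 breaks. In the reactant `C/[C:9]([C:6](=[O:2])[O:3]O)=[CH:4]/O` the oxygen O3 of the hydroperoxy unit is attached to the carbonyl carbon C6, which also bears the doubly bonded oxygen O2. C6 is joined to C9, and C9 carries a methyl group and a double bond to C4, the carbon that holds the hydroxyl group. In the product `C[C:9](=[C:6]=[O:2])[C@H:4](O)[O:3]O` the hydroperoxy unit has moved: O3 now stands on C4, which has four single bonds as drawn, to C9, to O3, to the hydroxyl oxygen and to its hydrogen. C9-C4 drops to a single bond. C6-C9 rises to a double bond. C6 is left with two neighbours only, C9 and O2, each drawn with a double bond, so the three atoms C9, C6 and O2 make up a cumulated unit. The whole change is written `C/[C:9]([C:6](=[O:2])[O:3]O)=[CH:4]/O>>C[C:9](=[C:6]=[O:2])[C@H:4](O)[O:3]O`.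

The migrating oxygen O3 leaves C6 and arrives at C4, and these two carbons are linked through C9. At the saddle point the reacting atoms O3, C6, C9 and C4 form a ring of four atoms. The saddle point and the minima on both sides of it were optimised at B3LYP-D3(BJ)/def2-SVP in the gas phase; every other level enters as a single point on these geometries.

Three questions are open. How high is the barrier of this shift of the hydroperoxy group? What does the product cost against the reactant? By how much does each number move when the level is changed while the geometries are kept?

For everything that comes next, energies are given in electronic energy at B3LYP-D3(BJ)/def2-SVP in the gas phase, unless something else is named, and a barrier is counted from the minimum at the reactant end of the path. As for the climb, on the geometries optimised at B3LYP-D3(BJ)/def2-SVP, the saddle point's and those of the minima on both sides, the barrier in electronic energy above the minimum at the reactant end of the path in the gas phase comes to 56.6 kcal/mol at B3LYP-D3(BJ)/def2-SVP, 56.5 kcal/mol at B3LYP/def2-SVP, 59.4 kcal/mol at M06-2X/def2-TZVP and 56.2 kcal/mol at ωB97M-V/def2-TZVP.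

The reaction energies are taken in the same order of levels. The geometry's own level yields a reaction energy of 29.5 kcal/mol in electronic energy between the minima at the two ends of the path at B3LYP-D3(BJ)/def2-SVP in the gas phase. With the dispersion term left out, the calculation finds a reaction energy of 29.5 kcal/mol in electronic energy between the minima at the two ends of the path at B3LYP/def2-SVP//B3LYP-D3(BJ)/def2-SVP in the gas phase. Next comes a reaction energy of 24.6 kcal/mol in electronic energy between the minima at the two ends of the path at M06-2X/def2-TZVP//B3LYP-D3(BJ)/def2-SVP in the gas phase. The fourth value is a reaction energy of 25.3 kcal/mol in electronic energy between the minima at the two ends of the path at ωB97M-V/def2-TZVP//B3LYP-D3(BJ)/def2-SVP in the gas phase.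

There remain the shifts of the barrier against the geometry's own level, one level at a time. Set against B3LYP-D3(BJ)/def2-SVP, B3LYP/def2-SVP//B3LYP-D3(BJ)/def2-SVP moves the barrier, counted from the minimum at the reactant end of the path, by 0.1 kcal/mol, which counts as about the same, both in electronic energy in the gas phase. Set against B3LYP-D3(BJ)/def2-SVP, M06-2X/def2-TZVP//B3LYP-D3(BJ)/def2-SVP raises the barrier, counted from the minimum at the reactant end of the path, by 2.8 kcal/mol, both in electronic energy in the gas phase. Set against B3LYP-D3(BJ)/def2-SVP, ωB97M-V/def2-TZVP//B3LYP-D3(BJ)/def2-SVP moves the barrier, counted from the minimum at the reactant end of the path, by 0.4 kcal/mol, which counts as about the same, both in electronic energy in the gas phase.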